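`[H]/[N:3]=[C:5](\C)[CH:6]1O[C:9]1(C)C.[H][H]`

Let us write on the board what has to be made and what has to be broken. C9-Ha forms and N3-Hb forms; Ha-Hb breaks and C9-C6 breaks. The two molecules we begin with are `[H]/[N:3]=[C:5](\C)[CH:6]1O[C:9]1(C)C` and `[H][H]`, and what we end with is `C/[C:5]([NH2:3])=[CH:6]\O[CH:9](C)C`.

Now we read the drawings. In the starting imine, C6 and C9 share a three-membered ring with the oxygen, and C5 is attached to C6 from outside that ring. Once C9-C6 is lost the ring is open, and C9 stays tied to C6 only through the oxygen. C9 takes up Ha, and N3 takes up Hb. C5-N3 drops to a single bond, and C5-C6 rises to a double bond. If we walk round the reacting atoms at the saddle point, N3, C5, C6, C9, Ha, Hb, we close a ring of six atoms.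

The geometries we lean on were optimised at B3LYP-D3(BJ)/def2-SVP. What does it cost to split the small molecule across this frame? And what do the other levels give on these same structures?

We fix our convention: unless something else is named, an energy here is an electronic energy at B3LYP-D3(BJ)/def2-SVP in the gas phase, and a barrier is counted from the separated molecules. For the climb at the geometry's own level we have a 57.2 kcal/mol barrier in electronic energy above the separated molecules at B3LYP-D3(BJ)/def2-SVP in the gas phase. With the dispersion term left out, we find a 60.8 kcal/mol barrier in electronic energy above the separated molecules at B3LYP/def2-SVP//B3LYP-D3(BJ)/def2-SVP in the gas phase. On the share of that term, at B3LYP-D3(BJ)/def2-SVP, in electronic energy, the D3(BJ) dispersion term lowers the barrier, counted from the separated molecules, by 3.6 kcal/mol. The third level on our board yields a 65.1 kcal/mol barrier in electronic energy above the separated molecules at M06-2X/def2-TZVP//B3LYP-D3(BJ)/def2-SVP in the gas phase. As for the shift against the geometry's own level, going from B3LYP-D3(BJ)/def2-SVP to M06-2X/def2-TZVP//B3LYP-D3(BJ)/def2-SVP, in electronic energy in the gas phase, raises the barrier, counted from the separated molecules, by 7.9 kcal/mol.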